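Take the step `C=[C:4]=[O:3].CO[C:2](C)=[C:7]=O>>C=[C:4]1[O:3][C:7](=O)[C@:2]1(C)OC`: which of C2-C4, C7-O3, C2-C7 and C4-O3 have to be made, and which broken?

The step drawn here, read from left to right, is a [2+2] cycloaddition of two ketenes to a 4-alkylidene beta-lactone (the diketene type).

Two bonds have to be made, C2-C4 and C7-O3, and each joins an atom of one molecule to an atom of the other. No bond has to be broken outright: C2-C7 drops to a single bond, and C4-O3 drops to a single bond.

Now look at the two molecules. `C=[C:4]=[O:3]` is the unsubstituted ketene, a chain of three heavy atoms: a methylene end, C4 in the middle and O3 at the other end. C4 carries double bonds to both neighbours and bears no hydrogen. O3 is bonded to C4 alone. `CO[C:2](C)=[C:7]=O` is a disubstituted ketene with the same kind of chain: C2 at one end, C7 in the middle and an oxygen at the other end. C2 bears a methyl group and a methoxy group. C7 carries double bonds to C2 and to that oxygen. Neither molecule has a stereocentre.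

Each molecule offers one double bond to the change: C4-O3 in the unsubstituted ketene, C2-C7 in the disubstituted one. The substituted end C2 bonds to the middle carbon C4, and the middle carbon C7 bonds to the oxygen O3. The double bond from C4 to the methylene carbon and the double bond from C7 to its oxygen stay as drawn.

New in `C=[C:4]1[O:3][C:7](=O)[C@:2]1(C)OC` is a four-membered ring of C2, C4, O3 and C7. C4 now bears an exocyclic methylene group, C7 a carbonyl oxygen, and C2 its methyl and methoxy groups. C2 is now a stereocentre, drawn in one configuration.

Barriers from the separated molecules, in electronic energy, in the gas phase, on geometries optimised at B3LYP-D3(BJ)/def2-SVP. This step's barrier is 15.4 kcal/mol at M06-2X/def2-TZVP and 14.7 kcal/mol at ωB97M-V/def2-TZVP: it moves by -0.7 kcal/mol. For that change the class's median is -0.9 kcal/mol over 266 steps computed alike; eight of ten lie between -1.8 kcal/mol and -0.3 kcal/mol; this step lies inside that span. For a next step of this class computed alike: add the class's median to the barrier at M06-2X/def2-TZVP and allow for 0.9 kcal/mol: so near the sum came to the barrier at ωB97M-V/def2-TZVP in eight of ten or more of these steps. Held against this step: the sum, 14.5 kcal/mol, lies 0.2 kcal/mol from the barrier at ωB97M-V/def2-TZVP, 14.7 kcal/mol: inside the allowance.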